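Question: which bonds change in the step drawn, and where does its computed barrier stand within its class?

In `[CH:5]#[N+:1][NH-:3].CCOC(=O)[C:9]1=[CH:2]CCCC1>>CCOC(=O)[C@@:9]12CCCC[C@@H:2]1[CH:5]=[N:1][NH:3]2`, an ethyl ester group sits on C9, one of the two alkene carbons, while its partner C2 carries one hydrogen; C5 and N3 each carry one hydrogen as well. The step drawn here, read from left to right, is a 1,3-dipolar cycloaddition of a nitrile imine to an alkene.

The nitrile imine `[CH:5]#[N+:1][NH-:3]` is a chain of three atoms, with a triple bond C5-N1, a formal positive charge on N1 and a formal negative charge on N3. The alkene `CCOC(=O)[C:9]1=[CH:2]CCCC1` is a six-membered carbon ring with four methylene groups and one double bond, C2-C9. Two bonds form: C5-C2 joins the carbon end of the nitrile imine to the alkene carbon with the hydrogen, and N3-C9 joins its nitrogen end to the alkene carbon with the ester group. C2-C9 drops to a single bond, and C5-N1 drops to a double bond. In the product `CCOC(=O)[C@@:9]12CCCC[C@@H:2]1[CH:5]=[N:1][NH:3]2`, N1 and N3 carry no formal charge, and a five-membered ring of C9, C2, C5, N1 and N3 shares the C2-C9 bond with the six-membered carbon ring. C2 and C9 are stereocentres there, each drawn with a defined configuration.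

A solvent model enters by single points alone, on the geometries optimised in the gas phase; one level serves throughout, B3LYP-D3(BJ)/def2-SVP, and the energies are electronic; every barrier is taken from the separated molecules. This step's barrier stands at 3.0 kcal/mol in the gas phase and at 4.5 kcal/mol in a conductor-like polarizable continuum model of acetonitrile; the shift with the change of medium is +1.5 kcal/mol. Among the steps counted for the class, 217 in all, the median shift of the barrier is +2.2 kcal/mol; eight of ten lie between +1.4 kcal/mol and +3.0 kcal/mol; this step belongs to those counted and lies within that span. When a further step of the class is taken up, add 2.2 kcal/mol to the value in the gas phase, and the result estimates that step's barrier in the conductor-like model of acetonitrile; the margin that goes with the estimate is 0.8 kcal/mol, the farthest that the span runs from its median; that margin is on the change of medium alone. Worked through for this step, 3.0 kcal/mol plus 2.2 kcal/mol equals 5.2 kcal/mol; in the conductor-like model of acetonitrile the calculation finds 4.5 kcal/mol; the gap, 0.7 kcal/mol, lies inside the margin; the barrier in the gas phase, left as it is, lies 1.5 kcal/mol from the value computed in the conductor-like model of acetonitrile.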